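`CC(C)(C)[Si:7](C)(C)[CH2:8][C:9]#[N:1]`

On the left-hand structure, silicon Si7 carries a tert-butyl group, two methyl groups and a methylene carbon, C8. C8 is bonded in turn to the nitrile carbon C9, and C9 is triple-bonded to N1. The reaction as drawn is `CC(C)(C)[Si:7](C)(C)[CH2:8][C:9]#[N:1]>>CC(C)(C)[Si:7](C)(C)[N:1]=[C:9]=[CH2:8]`. The step drawn here, read from left to right, is a 1,3 shift of silicon from carbon to nitrogen in alpha-silyl nitriles. Reading the two sides against each other, Si7-N1 forms and Si7-C8 breaks in the same step. C8-C9, drawn single on the left, gains double-bond character, and C9-N1, drawn triple on the left, is drawn double on the right. The tert-butyl group and both methyl groups stay on silicon.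

The saddle point and the minima on both sides were optimised at B3LYP-D3(BJ)/def2-SVP in the gas phase, and every other level here is a single point on those structures. How high does the saddle point stand above the reactant? How far does that figure differ from one level to the next? And how far does the product lie from the reactant? In what follows, energies are given in electronic energy at B3LYP-D3(BJ)/def2-SVP in the gas phase and a barrier is counted from the reactant at its lowest located minimum, unless something else is named.

The optimised saddle point carries a barrier of 55.4 kcal/mol in electronic energy above the reactant at its lowest located minimum at B3LYP-D3(BJ)/def2-SVP in the gas phase. Taking the single points one functional after another, the calculation arrives at a barrier of 54.7 kcal/mol in electronic energy above the reactant at its lowest located minimum at M06-2X/6-311+G(d,p)//B3LYP-D3(BJ)/def2-SVP in the gas phase. With the basis set changed, next comes a barrier of 52.0 kcal/mol in electronic energy above the reactant at its lowest located minimum at M06-2X/def2-TZVP//B3LYP-D3(BJ)/def2-SVP in the gas phase. A second functional on that basis set yields a barrier of 53.2 kcal/mol in electronic energy above the reactant at its lowest located minimum at ωB97M-V/def2-TZVP//B3LYP-D3(BJ)/def2-SVP in the gas phase. A third functional appears with two basis sets, and its first entry is a barrier of 58.1 kcal/mol in electronic energy above the reactant at its lowest located minimum at ωB97X-D/6-311+G(d,p)//B3LYP-D3(BJ)/def2-SVP in the gas phase. Its second entry is a barrier of 58.8 kcal/mol in electronic energy above the reactant at its lowest located minimum at ωB97X-D/def2-SVP//B3LYP-D3(BJ)/def2-SVP in the gas phase.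

Now the two minima, the silyl nitrile on the left and the silyl ketenimine-type structure on the right. The level of the optimisation gives a 7.0 kcal/mol reaction energy in electronic energy between the reactant and the product, each at its lowest located minimum at B3LYP-D3(BJ)/def2-SVP in the gas phase. In the same order of levels, the single points open with a 10.0 kcal/mol reaction energy in electronic energy between the reactant and the product, each at its lowest located minimum at M06-2X/6-311+G(d,p)//B3LYP-D3(BJ)/def2-SVP in the gas phase. Next comes a 7.3 kcal/mol reaction energy in electronic energy between the reactant and the product, each at its lowest located minimum at M06-2X/def2-TZVP//B3LYP-D3(BJ)/def2-SVP in the gas phase. The second functional gives an 8.4 kcal/mol reaction energy in electronic energy between the reactant and the product, each at its lowest located minimum at ωB97M-V/def2-TZVP//B3LYP-D3(BJ)/def2-SVP in the gas phase. The third functional gives a 10.8 kcal/mol reaction energy in electronic energy between the reactant and the product, each at its lowest located minimum at ωB97X-D/6-311+G(d,p)//B3LYP-D3(BJ)/def2-SVP in the gas phase, and then a 9.8 kcal/mol reaction energy in electronic energy between the reactant and the product, each at its lowest located minimum at ωB97X-D/def2-SVP//B3LYP-D3(BJ)/def2-SVP in the gas phase.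

There remains the distance of each barrier from the value at the level of the optimisation, taken in the same sequence. For the opening single point, from B3LYP-D3(BJ)/def2-SVP to M06-2X/6-311+G(d,p)//B3LYP-D3(BJ)/def2-SVP the barrier, counted from the reactant at its lowest located minimum, moves by 0.7 kcal/mol: the two values count as about the same; both barriers are in electronic energy in the gas phase. With the basis set changed, from B3LYP-D3(BJ)/def2-SVP to M06-2X/def2-TZVP//B3LYP-D3(BJ)/def2-SVP the barrier, counted from the reactant at its lowest located minimum, falls by 3.4 kcal/mol; both barriers are in electronic energy in the gas phase. Turning to the second functional, from B3LYP-D3(BJ)/def2-SVP to ωB97M-V/def2-TZVP//B3LYP-D3(BJ)/def2-SVP the barrier, counted from the reactant at its lowest located minimum, falls by 2.2 kcal/mol; both barriers are in electronic energy in the gas phase. For the third functional, from B3LYP-D3(BJ)/def2-SVP to ωB97X-D/6-311+G(d,p)//B3LYP-D3(BJ)/def2-SVP the barrier, counted from the reactant at its lowest located minimum, rises by 2.7 kcal/mol; both barriers are in electronic energy in the gas phase. Then, with its other basis set, from B3LYP-D3(BJ)/def2-SVP to ωB97X-D/def2-SVP//B3LYP-D3(BJ)/def2-SVP the barrier, counted from the reactant at its lowest located minimum, rises by 3.4 kcal/mol; both barriers are in electronic energy in the gas phase.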